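On seeing the structures, the forecaster thought of a carbene carbon that an oxygen lone pair has already partly filled. The reactant `[H]/[O+:3]=[C-:7]/[CH:8](C)C#N` is drawn with a double bond between O3 and C7, a formal positive charge on O3 and a formal negative charge on C7. Next to C7 stands C8, which bears a methyl group, a cyano group and the hydrogen H8. In the product `C/[C:8](C#N)=[CH:7]\[OH:3]` the former H8 sits on C7, O3 is a hydroxyl oxygen, and a double bond joins C8 and C7.

Which bonds must change? C8-H8 breaks and C7-H8 forms. C7-O3 drops to a single bond, and C8-C7 rises to a double bond. The three reacting atoms C7, C8 and H8 make up a ring of three atoms at the transition state.

How high would the climb be, judged from the structures alone? The forecaster reasoned that the oxygen lone pair should leave C7 with less appetite for the migrating hydrogen than a plain alkyl carbene has. It reasoned that the cyano group on C8 would draw electron density out of the breaking bond, so that H8 should be a poorer hydride donor. The methyl group was expected to help slightly in the opposite direction. The forecaster weighed these effects against one another for its estimate of the barrier.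

Where would the saddle point lie? The forecaster expected the step to release much energy, since the product enol would be conjugated with its cyano group. The forecaster inferred that this release should pull the transition state toward the reactant side. The bridging hydrogen was pictured between C7 and C8, with the breaking bond expected to be stretched only a little and the forming bond expected to be still the longer of the two.

Now the optimised geometry. The hydrogen starts with C8-H8 at 1.11 Å at the reactant end of the path. At the saddle point the calculation finds C8-H8 at 1.34 Å at the transition state. On this breaking bond, the forecast of 1.28 Å for C8-H8 came out 0.06 Å too short, which counts as a hit.

What of the new bond to C7? The same structure has C7-H8 at 1.33 Å, and the hydrogen ends with C7-H8 at 1.10 Å at the product end of the path. The blind forecast of 1.40 Å for C7-H8 at the transition state came out 0.07 Å too long, which counts as a hit.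

The motion across the saddle point is the next question. The structure has a single imaginary frequency of 1362i cm-1. In that mode, of the stretching of the two forming and breaking bonds in the imaginary mode, C8-H8 makes up 62%.

How far have the bonds come? A convention is needed here: by bond order is meant the Wiberg bond order in the IAO basis, by charge the IAO charge, at B3LYP-D3(BJ)/def2-SVP. The hydrogen is held by a bond order of 0.43 for C8-H8 at the transition state and a bond order of 0.45 for C7-H8. The two heavy-atom bonds show a bond order of 1.20 for C7-O3 and a bond order of 1.35 for C8-C7. In terms of progress, C8-H8 stands at 51% of its change in bond order, and C7-H8 stands at 46% of its change in bond order. For the pair, the two forming and breaking bonds have made 49% of their change in bond order on average. Regarding the place of the saddle point on the path, the blind forecast that the transition state would be early does not hold: the transition state is central.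

The energies remain. For these, unless something else is named, an energy here is an electronic energy at ωB97M-V/def2-TZVP on geometries from B3LYP-D3(BJ)/def2-SVP in the gas phase, and a barrier is counted from the minimum at the reactant end of the path. Between its two ends the step comes out with a -46.9 kcal/mol reaction energy in electronic energy between the minima at the two ends of the path at ωB97M-V/def2-TZVP//B3LYP-D3(BJ)/def2-SVP in the gas phase. For the climb, the geometry level itself yields a barrier of 18.3 kcal/mol in electronic energy above the minimum at the reactant end of the path at B3LYP-D3(BJ)/def2-SVP in the gas phase. A second functional on the same geometries returns a barrier of 19.6 kcal/mol in electronic energy above the minimum at the reactant end of the path at M06-2X/def2-TZVP//B3LYP-D3(BJ)/def2-SVP in the gas phase. The third result is a barrier of 20.3 kcal/mol in electronic energy above the minimum at the reactant end of the path at ωB97M-V/def2-TZVP//B3LYP-D3(BJ)/def2-SVP in the gas phase. Against this number, the blind forecast of 22.0 kcal/mol for the barrier in electronic energy above the minimum at the reactant end of the path at ωB97M-V/def2-TZVP//B3LYP-D3(BJ)/def2-SVP in the gas phase came out 1.7 kcal/mol too high, which counts as a hit.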